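`CO[C@@H:9]1[CH2:8][CH:7]=[N:1]1>>CO/[CH:9]=[N:1]/[CH:7]=[CH2:8]`

`Fc1ccc([C@@H:9]2[CH2:8][CH:7]=[N:1]2)cc1>>Fc1ccc(/[CH:9]=[N:1]/[CH:7]=[CH2:8])cc1`

Taken from left to right as drawn, the one reaction is a four-electron ring opening of a 1-azetine and so is the other.

One group is changed between the two structures: the methoxy member carries a methoxy group on C9, and the 4-fluorophenyl member carries a 4-fluorophenyl group on that same carbon. On the left-hand side of each reaction stands a four-membered ring of N1, C7, C8 and C9, with its double bond between C7 and N1. On the right-hand side stands an open chain that runs C9, N1, C7, C8. The ring bond C8-C9 breaks, and no new link appears between atoms that were unconnected in the ring. C7-N1 drops to a single bond. N1-C9 rises to a double bond, and so does C8-C7, which leaves C8 as a methylene end of the chain. C9 is a stereocentre on the left-hand side; on the right-hand side that stereocentre is gone, and the group and C7 are drawn trans across N1-C9. On both sides the group sits directly on C9, an atom whose bonds change. In the methoxy member the oxygen is the atom bound to C9. In the 4-fluorophenyl member a carbon of the benzene ring is bound to C9, and the fluorine stands para to that carbon.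

Reactants and products keep the structures optimised at B3LYP-D3(BJ)/def2-SVP, at whichever level their energy is computed; gas phase and electronic energy are common to the four reaction energies; for both members the reaction energy is taken between the reactant and the product, each at its lowest located minimum, right-hand side less left-hand side; which member has the lower, that is the more negative, reaction energy is said only for differences above 1.0 kcal/mol.

At B3LYP/def2-SVP the methoxy member shows a reaction energy of -21.3 kcal/mol, the 4-fluorophenyl member one of -17.4 kcal/mol: a difference of 3.9 kcal/mol, and the methoxy member lies lower.

For the reaction energy at B3LYP-D3(BJ)/def2-SVP the calculation returns -21.0 kcal/mol for the methoxy member and -16.2 kcal/mol for the 4-fluorophenyl member; the methoxy member's reaction energy is the lower of the two, by 4.8 kcal/mol.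

On paper, the 4-fluorophenyl member's reaction forwards and the methoxy member's backwards add up to an exchange, whose energy is the 4-fluorophenyl member's reaction energy less the methoxy member's.

As the level changes, the methoxy member's reaction energy shifts by +0.3 kcal/mol, the 4-fluorophenyl member's by +1.2 kcal/mol; the difference was +3.9 kcal/mol and becomes +4.8 kcal/mol: a change of 0.9 kcal/mol.

Within the class (399 counted pairs from 336 reactions), this change of level shifts a reaction energy by 1.0 kcal/mol and the difference within a pair by 0.3 kcal/mol, median sizes; in eight pairs out of ten the difference changes by at most 0.7 kcal/mol; a lower member can be named at B3LYP/def2-SVP in 312 pairs: at B3LYP-D3(BJ)/def2-SVP the same member is lower in 297, the other in 1, and the call is too close in 14; this pair was itself counted.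

For a pair of the class that was not counted, the difference at B3LYP-D3(BJ)/def2-SVP can be put equal to the one at B3LYP/def2-SVP, a rule that is off by 0.7 kcal/mol or less eight times out of ten; the lower member stays the lower in 297 of 312 pairs that can be ranked; for a single reaction energy the median shift is 1.0 kcal/mol, two times the difference's 0.3 kcal/mol or more; the counts compare one setting with the other and give no verdict on either level.

The rule, applied to this pair, misses by 0.9 kcal/mol, outside the 0.7 kcal/mol allowed; at B3LYP/def2-SVP as at B3LYP-D3(BJ)/def2-SVP, the lower reaction energy belongs to the methoxy member.

How often such an estimate holds was counted on some computed cases of the class; for further cases it may hold less often.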